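`Cl/[CH:6]=[CH:1]/[CH:9]=[CH2:8].CC(=O)[C:5](C)=[CH2:7]`

Six carbon atoms, C5, C7, C6, C1, C9 and C8, make up the ring in which the bonds change at the saddle point of this cycloaddition, and the approach is endo, with the diene in its s-cis form. The diene is `Cl/[CH:6]=[CH:1]/[CH:9]=[CH2:8]`, which carries chlorine on C6 and ends in the methylene carbon C8. Its partner is `CC(=O)[C:5](C)=[CH2:7]`, in which C5 bears both a methyl group and the acetyl group while C7 is an unsubstituted methylene carbon. The product `CC(=O)[C@:5]1(C)[CH2:8][CH:9]=[CH:1][C@H:6](Cl)[CH2:7]1` is a cyclohexene as drawn. Reading reactants against product gives the bookkeeping. C8-C5 forms and C6-C7 forms. C8-C9 drops to a single bond, C1-C6 drops to a single bond and C5-C7 drops to a single bond. C9-C1 rises to a double bond. C5 becomes a quaternary stereocentre, and C6, still bearing chlorine, becomes the second one.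

Nothing in the drawn structures tells how high the saddle point lies above the two molecules. The case invites a further question: how does the answer depend on the level at which the energy is evaluated? The saddle point and the minima on both sides were optimised once only, and every other level treated below is a single point on those structures. On conventions, what follows is electronic energy at B3LYP-D3(BJ)/def2-SVP in the gas phase wherever nothing else is named, with each barrier counted from the separated molecules.

At the geometry's own level the calculation finds a barrier in electronic energy above the separated molecules at B3LYP-D3(BJ)/def2-SVP in the gas phase that comes to 12.8 kcal/mol. The same treatment yields a reaction energy of -43.7 kcal/mol in electronic energy between the separate, relaxed molecules of the two sides at B3LYP-D3(BJ)/def2-SVP in the gas phase.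

What does the companion level that keeps the same basis set give? The single points lead to a barrier in electronic energy above the separated molecules at B3LYP/def2-SVP//B3LYP-D3(BJ)/def2-SVP in the gas phase that comes to 24.3 kcal/mol. Set against the geometry's own level, going from B3LYP-D3(BJ)/def2-SVP to B3LYP/def2-SVP//B3LYP-D3(BJ)/def2-SVP, in electronic energy in the gas phase, raises the barrier, counted from the separated molecules, by 11.5 kcal/mol. The accompanying result for the whole step is a reaction energy of -32.3 kcal/mol in electronic energy between the separate, relaxed molecules of the two sides at B3LYP/def2-SVP//B3LYP-D3(BJ)/def2-SVP in the gas phase.

Two levels built on a second functional come next, taken one basis set after the other. For the first of them the result is a barrier in electronic energy above the separated molecules at M06-2X/6-31G(d)//B3LYP-D3(BJ)/def2-SVP in the gas phase that comes to 15.6 kcal/mol. As for the difference, going from B3LYP-D3(BJ)/def2-SVP to M06-2X/6-31G(d)//B3LYP-D3(BJ)/def2-SVP, in electronic energy in the gas phase, raises the barrier, counted from the separated molecules, by 2.8 kcal/mol. For the second the computed value is a barrier in electronic energy above the separated molecules at M06-2X/def2-TZVP//B3LYP-D3(BJ)/def2-SVP in the gas phase that comes to 19.2 kcal/mol. Here going from B3LYP-D3(BJ)/def2-SVP to M06-2X/def2-TZVP//B3LYP-D3(BJ)/def2-SVP, in electronic energy in the gas phase, raises the barrier, counted from the separated molecules, by 6.4 kcal/mol.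

Two range-separated levels remain. For one of them, going from B3LYP-D3(BJ)/def2-SVP to ωB97M-V/def2-TZVP//B3LYP-D3(BJ)/def2-SVP, in electronic energy in the gas phase, raises the barrier, counted from the separated molecules, by 6.9 kcal/mol. For the other, going from B3LYP-D3(BJ)/def2-SVP to ωB97X-D/def2-TZVP//B3LYP-D3(BJ)/def2-SVP, in electronic energy in the gas phase, raises the barrier, counted from the separated molecules, by 8.3 kcal/mol.

What this case shows is confined to these six levels and this one saddle point. Which of the values stands closest to the true barrier is a question that the calculations leave open. For the two remaining levels the corresponding energies of the step complete the account: one single point returns a reaction energy of -44.7 kcal/mol in electronic energy between the separate, relaxed molecules of the two sides at ωB97M-V/def2-TZVP//B3LYP-D3(BJ)/def2-SVP in the gas phase, the other a reaction energy of -42.7 kcal/mol in electronic energy between the separate, relaxed molecules of the two sides at ωB97X-D/def2-TZVP//B3LYP-D3(BJ)/def2-SVP in the gas phase.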